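`COC(=O)C[C:9]#[N+:2][S-:8].CC(C)(C)[C:7]#[CH:1]`

Two bonds have to be made, C9-C1 and S8-C7, which join the two molecules and close a ring, while C9-N2 and C1-C7, each drawn as a triple bond at the start, stay in place and end up as bonds of that ring.

The molecule that supplies C9, N2 and S8 is `COC(=O)C[C:9]#[N+:2][S-:8]`. Read from the left, it is a methyl ester whose carbonyl carbon is joined to a methylene group, and that methylene group carries C9. C9 is triple-bonded to N2, and N2 is joined by a single bond to S8. N2 carries a formal positive charge and S8 a formal negative charge. The ester group stands on none of the reacting atoms: the methylene group lies between its carbonyl carbon and C9. N2 and S8 carry no substituent.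

The other molecule is tert-butylacetylene, `CC(C)(C)[C:7]#[CH:1]`. C1 carries one hydrogen. C7 carries the tert-butyl group, bonded directly through its quaternary carbon, with three methyl groups on that carbon.

The product `COC(=O)C[c:9]1[cH:1][c:7](C(C)(C)C)[s:8][n:2]1` is an isothiazole: a five-membered ring of one sulfur, one nitrogen and three carbons, with the sulfur and the nitrogen bonded to each other. It is drawn neutral, with no formal charges. Going round the ring from the sulfur, the atoms are S8, N2, C9, C1 and C7, and then S8 again. The methylene group and its ester now hang on C9, which has N2 and C1 as ring neighbours. The tert-butyl group stays on C7, which has S8 and C1 as ring neighbours. C1 keeps its hydrogen and lies between the two substituted ring carbons. N2 and S8 still carry no substituent.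

A card of this reaction's class is counted over 41 reactions that we have computed ourselves, each with a path that joins its two ends; each is, as drawn, a 1,3-dipolar cycloaddition of a nitrile sulfide to an alkyne; all of them are computed here along the path that bonds the substituted carbon of the alkyne to the sulfur end of the dipole, and pair a nitrile sulfide with a terminal alkyne. Energies are electronic energies at ωB97M-V/def2-TZVP//B3LYP-D3(BJ)/def2-SVP in the gas phase; a barrier counts from the separated molecules. The card's barriers have a median of 8.4 kcal/mol; eight of ten lie between 5.6 kcal/mol and 11.5 kcal/mol. With each member left out in turn, the median of the others misses its barrier by 1.9 kcal/mol on the mean and comes within two kcal/mol for 44% of them. Made without this reaction, the estimate is 8.4 kcal/mol. Its calculated barrier is 10.0 kcal/mol. That lies inside the span of the card's middle eight tenths. At 1.6 kcal/mol too low, the estimate's miss is about as large as the card's mean error of 1.9 kcal/mol. At the saddle point, C9-C1 measures 2.16 Å to 2.36 Å in eight of ten of the card's reactions, 2.24 Å by the card's estimate and 2.23 Å in the calculation; S8-C7 measures 2.71 Å to 3.32 Å in eight of ten of the card's reactions, 2.84 Å by the card's estimate and 3.04 Å in the calculation. As judged by how far its bonds have changed, the saddle point is early.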